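What happens when this diazo compound meets nitroethene, and how high is the barrier of the step?

Let us start with the groups at the reacting atoms in the drawing: `CC[C:6](C)=[N+:7]=[N-:8].O=[N+]([O-])[CH:4]=[CH2:2]>>CC[C@:6]1(C)[N:7]=[N:8][C@H:4]([N+](=O)[O-])[CH2:2]1`. As drawn, from left to right, this step is a 1,3-dipolar cycloaddition of a diazo compound to an alkene.

Take the diazo compound. C6 is its carbon end, and it bears a methyl group and an ethyl group and carries no hydrogen. C6 is doubly bonded to N7, which carries the formal positive charge, and N7 is doubly bonded to the terminal N8, which carries the formal negative charge. Neither nitrogen bears any group.

Now the alkene. C4 bears the nitro group and one hydrogen. C2, at the other end of the double bond, is a methylene end with two hydrogens and no other group. The nitro group is attached through its own nitrogen, and none of its bonds changes.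

Now pair the ends. Two bonds form: C6-C2 joins the carbon end of the diazo compound to the methylene end, and N8-C4 joins the terminal nitrogen to the carbon with the nitro group. In the same step C6-N7 drops to a single bond, and C2-C4 drops to a single bond. N7-N8 stands as a double bond in the drawing on both sides of the arrow. At the saddle point the reacting atoms C6, C2, C4, N8 and N7 form a ring of five atoms.

What is new in the product is a five-membered ring, closed by C6-C2 and N8-C4, with N7 and N8 free of formal charge. C6 is now a ring carbon bearing the methyl and ethyl groups, C4 a ring carbon bearing the nitro group and its hydrogen, and C2 a ring methylene. The drawing gives C6 and C4 each a defined configuration.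

Both barriers are electronic energies in the gas phase, counted from the complex of the two partners, on geometries from B3LYP-D3(BJ)/def2-SVP. The barriers here count from the complex to which the two molecules first bind: at B3LYP-D3(BJ)/def2-SVP it lies 7.6 kcal/mol below them, and from them the barrier would read -1.8 kcal/mol, a negative number. The depth of the complex is no sharp number here: in a double-zeta basis close partners borrow each other's basis functions, and that lowers both the complex and the transition state by a few kcal/mol against the separated molecules. This step's barrier reads 5.8 kcal/mol at B3LYP-D3(BJ)/def2-SVP and 7.0 kcal/mol at ωB97M-V/def2-TZVP, a move by +1.2 kcal/mol. The 674 steps of its class computed alike show +2.0 kcal/mol in the median for that change, eight of ten between +1.0 kcal/mol and +3.0 kcal/mol: this step lies inside that span. What to allow for on a next step of this class computed alike: 1.0 kcal/mol around the barrier at B3LYP-D3(BJ)/def2-SVP with the class's median added, as in eight of ten or more of these steps. On this step itself 5.8 kcal/mol with the median added gives 7.8 kcal/mol, 0.8 kcal/mol from the 7.0 kcal/mol at ωB97M-V/def2-TZVP: within that allowance; with nothing added the two barriers lie 1.2 kcal/mol apart; this step is one of the 674 steps counted.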